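`C[N:3](C)Cc1ccc(Cl)cc1.N#C[CH2:8][Br:7]`

Let us take this one bond by bond: N3-C8 forms and C8-Br7 breaks, and those are the only two bonds on the list of changes. Here is the reaction as drawn, and read it with the labels in view: `C[N:3](C)Cc1ccc(Cl)cc1.N#C[CH2:8][Br:7]>>C[N+:3](C)(Cc1ccc(Cl)cc1)[CH2:8]C#N.[Br-:7]`.

As drawn, from left to right, this step is a Menshutkin reaction (an amine with an alkyl halide).

What does N3 carry on the left? Two methyl groups and a methylene, and that methylene leads to a benzene ring with a chlorine at the para position. What sits on C8? Two hydrogens, a cyano group and Br7. Count the neighbours of N3 on the right and you find four carbons, with a formal positive charge on N3. Where has Br7 gone? It stands alone as bromide, with a formal negative charge. So two neutral molecules go in, and a cation and a bromide anion come out. The cation is `C[N+:3](C)([CH2:8]C#N)Cc1ccc(Cl)cc1`, and you can check in it that C8 now joins N3 to the cyano group. The six-membered ring, its chlorine and the two methyl groups stay as they are in the drawing, and their bonds are off the list of changes.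

Now we walk the path from the reactant end, and you need two conventions for it: energies are given in electronic energy at B3LYP-D3(BJ)/ma-def2-SVP (with p functions on hydrogen) in a conductor-like polarizable continuum model of acetonitrile, unless something else is named, and a barrier is counted from the complex of the two partners; the geometries were optimised in that medium too. Charges are IAO charges and bond orders are Wiberg bond orders in the IAO basis. Along the path the bonds change in one stage.

Keep your eye on three atoms from here on: N3, C8 and Br7. Here is where they stand on the way up. At 24% of the stretch of the path in which the bonds change the electronic energy at B3LYP-D3(BJ)/ma-def2-SVP (with p functions on hydrogen) in a conductor-like polarizable continuum model of acetonitrile is 6.3 kcal/mol above the complex of the two partners, with N3-C8 at 2.39 Å (bond order 0.17), C8-Br7 at 2.26 Å (0.69).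

Now a question for you. Where does the transition state lie? The transition state lies at 39% of the stretch of the path in which the bonds change. And what do N3, C8 and Br7 look like at that point? At 39% of the stretch of the path in which the bonds change the electronic energy at B3LYP-D3(BJ)/ma-def2-SVP (with p functions on hydrogen) in a conductor-like polarizable continuum model of acetonitrile is 7.8 kcal/mol above the complex of the two partners, with N3-C8 at 2.24 Å (bond order 0.30), C8-Br7 at 2.40 Å (0.52). Judged by how far the bond changes have come, the transition state is early.

How high is the barrier, then? The calculation finds a barrier of 7.8 kcal/mol in electronic energy above the complex of the two partners at B3LYP-D3(BJ)/ma-def2-SVP (with p functions on hydrogen) in a conductor-like polarizable continuum model of acetonitrile. Beside it stands a barrier of 14.6 kcal/mol in electronic energy above the complex of the two partners at ωB97M-V/def2-TZVP//B3LYP-D3(BJ)/ma-def2-SVP (with p functions on hydrogen) in a conductor-like polarizable continuum model of acetonitrile.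

Go on past the top and look at C8 once more, with N3 on one side of it and Br7 on the other. At 97% of the stretch of the path in which the bonds change the electronic energy at B3LYP-D3(BJ)/ma-def2-SVP (with p functions on hydrogen) in a conductor-like polarizable continuum model of acetonitrile is 14.4 kcal/mol below the complex of the two partners, with N3-C8 at 1.63 Å (bond order 0.85), C8-Br7 at 2.90 Å (0.05). Mind you, at 97% of that stretch the path is not yet at its end: the energy there lies 9.9 kcal/mol above the minimum at the product end of the path. For the whole step you get a reaction energy in electronic energy between the minima at the two ends of the path at B3LYP-D3(BJ)/ma-def2-SVP (with p functions on hydrogen) in a conductor-like polarizable continuum model of acetonitrile that comes to -24.3 kcal/mol.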